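`C[C@H:8]1[CH:7]=[C:9](C=O)[O:5]1`

A methyl group stands on C8 and a formyl group on C9 in the step as drawn: `C[C@H:8]1[CH:7]=[C:9](C=O)[O:5]1>>C/[CH:8]=[CH:7]\[C:9](C=O)=[O:5]`.

The step drawn here, read from left to right, is a four-electron ring opening of a 2H-oxete.

What is the molecule on the left? It is a four-membered ring with one oxygen atom in it. C8 is a stereocentre as drawn.

Which bond is gone? O5-C8 breaks, and the ring opens.

Which bonds are new on the product side? No two atoms that stood apart become bonded. The drawing changes the order of bonds instead: C7-C8 rises to a double bond, C9-C7 drops to a single bond, and O5-C9 rises to a double bond.

What is the molecule on the right? It is an open chain, `C/[CH:8]=[CH:7]\[C:9](=[O:5])C=O`. Its double bond between C7 and C8 is drawn cis, with the methyl group and C9 on the same side. C9 is a ketone carbon with the formyl group directly on it, and the two carbonyl groups are neighbours. C8 has lost its stereocentre.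

Throughout this class one molecule becomes another; for both reaction energies the reactant side's energy is taken off the product side's: a difference between the reactant and the product, each at its lowest located minimum; everything here is at B3LYP-D3(BJ)/def2-SVP in the gas phase, the geometries and harmonic frequencies too; each species counts as an ideal gas at 1 atm, 298.15 K.

This step's reaction energy is -25.8 kcal/mol in electronic energy and -27.2 kcal/mol in free energy: a correction of -1.4 kcal/mol.

The entropy term alone comes to -1.4 kcal/mol: as many molecules leave as entered, and what changes is mostly vibration.

Whatever the class, over 14,077 computed steps in which one molecule becomes another, the largest with 26 non-hydrogen atoms, the median correction is 0.0 kcal/mol, four in five from -1.7 kcal/mol to +2.8 kcal/mol; a step of an unknown class can go by its electronic reaction energy alone, give or take 2.8 kcal/mol.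

For the 319 steps counted in this class alone the correction has a median of -1.3 kcal/mol and spans -2.0 kcal/mol to -0.7 kcal/mol in four cases of five; this step lies inside that range.

The reaction energy in free energy of a further step of this class is estimated by its electronic reaction energy less 1.3 kcal/mol, the margin being 0.7 kcal/mol, as far as that range reaches from the median; such a margin covers the correction alone and says nothing of how accurate either reaction energy is.

Here the rule by the count of molecules leaves -25.8 kcal/mol as it stands, and the calculation gives -27.2 kcal/mol: a gap of 1.4 kcal/mol, inside that rule's margin of 2.8 kcal/mol.

The class's rule, worked likewise: -25.8 kcal/mol less 1.3 kcal/mol gives -27.1 kcal/mol, 0.1 kcal/mol from the computed -27.2 kcal/mol, inside the class's margin of 0.7 kcal/mol; here the class's rule comes nearer.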